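Bonds to make in `Cl/[CH:9]=[CH:2]/[CH:7]=[CH2:8].C[N:6]=[O:4]>>C[N:6]1[CH2:8][CH:7]=[CH:2][C@@H:9](Cl)[O:4]1`: C8-N6 and C9-O4. The step drawn here, read from left to right, is a hetero-Diels-Alder reaction of a diene with a heterodienophile. The diene is `[CH2:8]=[CH:7]/[CH:2]=[CH:9]/Cl`, a four-carbon chain running C8, C7, C2, C9, with a methylene end at C8 and, at the other end, C9 carrying one hydrogen and a chlorine; C2-C9 is drawn as a trans double bond. The heterodienophile is `C[N:6]=[O:4]`, nitrosomethane, with a methyl group on N6 and O4 bonded to N6 alone. The product `C[N:6]1[CH2:8][CH:7]=[CH:2][C@@H:9](Cl)[O:4]1` is a six-membered ring of N6, C8, C7, C2, C9 and O4. C8-N6 is a new bond, and C9-O4 closes the ring. No bond is lost outright. C8-C7, C2-C9 and N6-O4 each drop to a single bond, and C7-C2 rises to a double bond. In the product, C9 is a stereocentre bearing the chlorine, one hydrogen and O4, with its configuration as drawn. The geometries come from B3LYP-D3(BJ)/def2-SVP and stay the same at both levels; reaction energies are differences between the separate, relaxed molecules of the two sides; electronic energies in the gas phase are used throughout. This step's reaction energy is -30.2 kcal/mol at B3LYP/def2-SVP and -37.1 kcal/mol at B3LYP-D3(BJ)/def2-SVP: a shift of -6.9 kcal/mol. In this class, with 648 steps counted, shifts run from -8.3 kcal/mol to -5.1 kcal/mol in eight cases of ten, with a median of -6.7 kcal/mol; this step is among those counted and lies inside that span. As to a further step of the class, the estimate of the reaction energy at B3LYP-D3(BJ)/def2-SVP is the value at B3LYP/def2-SVP less 6.7 kcal/mol, allowing 1.6 kcal/mol, as far as that span reaches from the median; the margin tells how well the one level can stand in for the other in this class, not how accurate either is. Applied to this step, the rule turns -30.2 kcal/mol into -36.9 kcal/mol (less 6.7 kcal/mol), against -37.1 kcal/mol at B3LYP-D3(BJ)/def2-SVP; the two values lie 0.2 kcal/mol apart, inside the margin.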